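The methylsulfonyl member: `[CH:4]#[N+:9][CH2-:1].CS(=O)(=O)[C:3](C)=[CH2:2]>>CS(=O)(=O)[C@@:3]1(C)[CH:4]=[N:9][CH2:1][CH2:2]1`

The formyl member: `[CH:4]#[N+:9][CH2-:1].C[C:3](C=O)=[CH2:2]>>C[C@@:3]1(C=O)[CH:4]=[N:9][CH2:1][CH2:2]1`

Taken from left to right as drawn, each of the two reactions is a 1,3-dipolar cycloaddition of a nitrile ylide to an alkene.

Shared by both left-hand sides: the nitrile ylide `[CH:4]#[N+:9][CH2-:1]`, a three-atom chain C4, N9, C1. C4 is the hydrogen-bearing end, triple-bonded to the positive N9, and C1 is the negatively charged methylene end. Its partner in each case is an alkene: terminal methylene carbon C2 doubly bonded to C3, with C3 bearing a methyl group plus the group that varies.

Right-hand side of each: one neutral molecule, a five-membered ring with one carbon-nitrogen double bond. Two bonds are new, C4-C3 and C1-C2, and the ring runs C3, C4, N9, C1, C2. C3-C2 drops to a single bond. The ylide's carbon-nitrogen triple bond is gone, a double bond stands in its place, and the formal charges are gone too.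

The one change between the reactions: a methylsulfonyl group in the methylsulfonyl member, a formyl group in the formyl member. Sulfur is the atom bound to C3 in the first, the carbonyl carbon in the second. Either group sits directly on C3, an atom whose bonds change: on the left on the alkene carbon, on the right on the ring carbon holding the new C4-C3 bond.

Lower means further towards the negative; at 1.0 kcal/mol or less apart, two reaction energies are too close to call; for both members the reaction energy is taken between the separate, relaxed molecules of the two sides, right-hand side less left-hand side; neither kind of energy has structures of its own: structures and harmonic frequencies are those of B3LYP-D3(BJ)/def2-SVP; the four reaction energies are computed at B3LYP-D3(BJ)/def2-SVP for the gas phase; a molecule's zero-point-corrected energy takes in, beside the electronic energy, the energy that its harmonic vibrations keep at absolute zero.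

In electronic energy the reaction energy of the methylsulfonyl member is -73.6 kcal/mol and that of the formyl member -64.5 kcal/mol, so that the methylsulfonyl member lies 9.1 kcal/mol lower.

Taken in the zero-point-corrected energy, the reaction energy is -67.2 kcal/mol in the methylsulfonyl member's case and -58.4 kcal/mol in the formyl member's: the methylsulfonyl member is lower in reaction energy by 8.8 kcal/mol.

The difference, the formyl member's reaction energy less the methylsulfonyl member's, is what a formal exchange would cost or give: the formyl member's reaction forwards together with the methylsulfonyl member's backwards.

The shifts from electronic energy to the zero-point-corrected energy are +6.4 kcal/mol (the methylsulfonyl member) and +6.1 kcal/mol (the formyl member): the difference goes from +9.1 kcal/mol to +8.8 kcal/mol, a change of 0.3 kcal/mol.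

Within the class (328 counted pairs from 315 reactions), the median shift of a reaction energy is 6.1 kcal/mol in size, the median change of a difference 0.2 kcal/mol; eight in ten differences change by 0.4 kcal/mol or less; a lower member can be named in electronic energy in 225 pairs: in the zero-point-corrected energy the same member is lower in 219, the other in none, and the call is too close in 6; this pair is one of the pairs counted for the class.

For a pair of the class that was not counted, estimate the difference in the zero-point-corrected energy by the one in electronic energy; eight times out of ten the two lie within 0.4 kcal/mol; of the 225 ranked pairs the ranking survives in 219; a difference changes by 0.2 kcal/mol in the median, a reaction energy on its own shifts by 6.1 kcal/mol: at least twice as much; the 0.4 kcal/mol reflects how the differences scatter, not how accurate the harmonic treatment is.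

This pair's own difference changes by 0.3 kcal/mol between the two settings, within the rule's 0.4 kcal/mol; the methylsulfonyl member stays the lower member, in electronic energy and in the zero-point-corrected energy.

How often such an estimate holds was counted on some computed cases of the class; for further cases it may hold less often.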